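`C[C:5](=[O:2])[N:9](Cc1ccccc1)[SiH3:7]>>C/[C:5]([O:2][SiH3:7])=[N:9]\Cc1ccccc1`

`C[C:5](=[O:2])[N:9](c1cccc(F)c1)[SiH3:7]>>C/[C:5]([O:2][SiH3:7])=[N:9]\c1cccc(F)c1`

Each of the two reactions drawn here, read from left to right, is a 1,3-shift of a silyl group from nitrogen to oxygen.

One change separates the two structures: the group on N9 is a benzyl group in the benzyl member and a 3-fluorophenyl group in the 3-fluorophenyl member. Everything else is shared. Each reactant is an acetamide: C5 carries a methyl group, is double-bonded to O2 and single-bonded to N9, and N9 also carries the silyl group through Si7. In both reactions, Si7-O2 forms and Si7-N9 breaks. N9-C5 rises to a double bond, and C5-O2 drops to a single bond. N9 is one of the reacting atoms, so the varied group sits directly on an atom that loses a bond. In the benzyl member, the atom attached to N9 is a methylene carbon, and that carbon carries the phenyl ring. In the 3-fluorophenyl member, a ring carbon is attached to N9, and the fluorine stands on the ring position meta to that carbon. The products are silyl imidates: O2 is bonded to Si7 and C5, and C5 carries the methyl group and a double bond to N9, which still bears the varied group.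

For either member a barrier is the height above the reactant at its lowest located minimum; the level and the medium stay the same throughout: B3LYP-D3(BJ)/def2-SVP, in the gas phase; both kinds of energy rest on the geometries computed at B3LYP-D3(BJ)/def2-SVP, and the harmonic frequencies are computed there too; which barrier is the lower is said only for gaps over 1.0 kcal/mol; 298.15 K and 1 atm, ideal gas, are the conditions of the free energies.

In electronic energy the calculation gives 14.1 kcal/mol for the benzyl member and 12.2 kcal/mol for the 3-fluorophenyl member: the 3-fluorophenyl member has the lower barrier, by 1.9 kcal/mol.

In free energy one finds a barrier of 14.1 kcal/mol for the benzyl member and of 13.4 kcal/mol for the 3-fluorophenyl member, a gap of 0.7 kcal/mol: too close to call.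

The barriers move by 0.0 kcal/mol for the benzyl member and by +1.2 kcal/mol for the 3-fluorophenyl member between electronic energy and free energy; the 3-fluorophenyl member's barrier less the benzyl member's makes a gap of -1.9 kcal/mol before the change and of -0.7 kcal/mol after, a move of 1.2 kcal/mol.

For the 236 pairs counted in this class, which 163 reactions make up, a single barrier moves by a median of 0.6 kcal/mol, the gap of a pair by a median of 0.5 kcal/mol, signs left aside; eight of ten gaps stay within 1.2 kcal/mol; of the 158 pairs whose gap is called in electronic energy, the order in free energy is the same in 127, the reverse in 2 and too close to call in 29; the class's count takes in this pair too.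

For a further pair of this class, carry the gap over from electronic energy to free energy unchanged and allow 1.2 kcal/mol, which covers eight cases of ten; a barrier by itself moves by 0.6 kcal/mol in the median, more than a gap (0.5 kcal/mol) but less than twice as far; the 1.2 kcal/mol comes from the spread of the gaps' moves and says nothing of the error of the harmonic treatment.

This pair's own move of the gap, 1.2 kcal/mol, lies within the 1.2 kcal/mol that covers eight cases of ten; and the order that is called in electronic energy cannot be called in free energy.

How often such an estimate holds was counted on some computed cases of the class; for further cases it may hold less often.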